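`O=[S@@:9]1[CH2:8][C:2](Oc2ccccc2)=[CH:5][CH2:6][O:7]1`

Sultine notes, for later use. The ring as drawn has six atoms: S9, C8, C2, C5, C6 and O7. S9 carries a second oxygen outside the ring and is bonded to O7 and to the methylene carbon C8. C2 carries the phenoxy group and is doubly bonded to C5. C2 is also the ring neighbour of C8, so C8 lies between S9 and the carbon with the phenoxy group. The other methylene carbon, C6, links C5 to O7.

The step as drawn: `O=[S@@:9]1[CH2:8][C:2](Oc2ccccc2)=[CH:5][CH2:6][O:7]1>>O=[S:9]=[O:7].c1ccc(O[C:2](=[CH2:8])[CH:5]=[CH2:6])cc1`. As drawn, from left to right, this step is a retro-hetero-Diels-Alder loss of sulfur dioxide from a sultine to a diene.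

Reading across the arrow, C8-S9 and C6-O7 break, so two bonds are lost and one ring gives two molecules. On the carbon side, C8-C2 rises to a double bond, C5-C6 rises to a double bond and C2-C5 drops to a single bond. On the sulfur side, O7-S9 rises to a double bond. S9 leaves with both oxygens as `O=S=O`. The four carbons C8, C2, C5 and C6 stay joined in the diene `[CH2:6]=[CH:5][C:2](=[CH2:8])Oc1ccccc1`, with the phenoxy group still on C2.

Two things to keep straight for the numbers. What follows is electronic energy at B3LYP-D3(BJ)/def2-SVP in the gas phase wherever nothing else is named, with each barrier counted from the minimum at the reactant end of the path. Also, by bond order is meant the Wiberg bond order in the IAO basis, by charge the IAO charge.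

On to the path. Where on the path does the transition state lie? The transition state comes at 41% of the stretch of the path in which the bonds change. Which distances do C8-S9 and C6-O7 have there, and how much energy does that point cost? At 41% of the stretch of the path in which the bonds change the electronic energy at B3LYP-D3(BJ)/def2-SVP in the gas phase is 15.5 kcal/mol above the minimum at the reactant end of the path, with C8-S9 at 2.22 Å (bond order 0.48), C6-O7 at 1.98 Å (0.40). Counted as a barrier, that saddle point comes to a 15.5 kcal/mol barrier in electronic energy above the minimum at the reactant end of the path at B3LYP-D3(BJ)/def2-SVP in the gas phase. Right beside it stands a 21.5 kcal/mol barrier in electronic energy above the minimum at the reactant end of the path at ωB97M-V/def2-TZVP//B3LYP-D3(BJ)/def2-SVP in the gas phase.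

How far have the bond changes come at the transition state? Judged by how far the bond changes have come at the transition state, 52% on average (under 40% early, over 60% late), the transition state is central; the per cent of the stretch says where it lies on the way, which is another measure. The path has a single stage.

Then back to C8-S9 and C6-O7: at 98% of the stretch of the path in which the bonds change the electronic energy at B3LYP-D3(BJ)/def2-SVP in the gas phase is 5.9 kcal/mol above the minimum at the reactant end of the path, with C8-S9 at 2.63 Å (bond order 0.15), C6-O7 at 2.67 Å (0.04). The point at 98% of that stretch is not the path's end: its energy stands 2.8 kcal/mol above the minimum at the product end of the path. The step has a reaction energy of 3.1 kcal/mol in electronic energy between the minima at the two ends of the path at B3LYP-D3(BJ)/def2-SVP in the gas phase. This step's numbers are for its exo transition state, which lies above the endo one.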